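In `[BH3-:1][NH3+:3].CC(C)[CH:8]=[O:5]>>[BH2:1][NH2:3].CC(C)[CH2:8][OH:5]` the bonds H3-O5 and H1-C8 have to be made and the bonds H3-N3 and B1-H1 have to be broken. The step drawn here, read from left to right, is a transfer of two hydrogens from an amine borane to a carbonyl group.

Which molecules meet on the left? One is the amine borane `[BH3-:1][NH3+:3]`, the other the aldehyde `CC(C)C=O`, isobutyraldehyde. In the amine borane, boron and nitrogen are joined by the bond B1-N3. B1 bears three hydrogens, H1 among them, and N3 bears three hydrogens, H3 among them. As drawn, B1 carries a formal negative charge and N3 a formal positive charge.

What sits at the reacting atoms of the aldehyde? C8 is the carbonyl carbon, double-bonded to O5. It also bears one hydrogen and an isopropyl group, whose carbon bonded to C8 carries two methyl groups. O5 is bonded to C8 alone and bears no hydrogen.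

Which hydrogen goes to which atom? H3 leaves N3 and ends on O5. H1 leaves B1 and ends on C8. The hydrogen from nitrogen thus goes to the oxygen end of the carbonyl group, and the hydrogen from boron to its carbon end. C8-O5 drops to a single bond.

What stands on the right? The two products are the aminoborane `[BH2:1][NH2:3]` and the alcohol `CC(C)[CH2:8][OH:5]`, isobutanol. B1 and N3 now bear two hydrogens each, and the formal charges of the left side are gone from the drawing. The bond B1-N3 is drawn single on both sides of the arrow. In the alcohol, C8 bears two hydrogens, the former H1 among them, and O5 bears the former H3.

Counted from the complex of the two partners: electronic energies, gas phase, geometries from B3LYP-D3(BJ)/def2-SVP throughout. From the separated molecules this step's barrier at B3LYP-D3(BJ)/def2-SVP reads -2.2 kcal/mol: the minus sign means that the saddle point lies below them; they first bind to a complex 12.5 kcal/mol below them, and from that complex the barriers here are counted. Keep basis-set superposition in mind: with a double-zeta basis, partners that sit close use each other's basis functions, so the complex and the saddle point both come out a few kcal/mol too low relative to the separated molecules.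

10.3 kcal/mol at B3LYP-D3(BJ)/def2-SVP, 11.4 kcal/mol at B3LYP-D3(BJ)/def2-TZVP: this step's barrier moves by +1.1 kcal/mol between the two. In its class, 155 steps computed alike, the same change comes to +1.4 kcal/mol in the median and to between +0.7 kcal/mol and +1.9 kcal/mol in eight of ten: this step lies inside that span. In eight of ten or more of these steps the class's median, added to the barrier at B3LYP-D3(BJ)/def2-SVP, gave the barrier at B3LYP-D3(BJ)/def2-TZVP to within 0.7 kcal/mol: on a next step of the class computed alike allow for that much. On this step itself 10.3 kcal/mol with the median added gives 11.7 kcal/mol, 0.3 kcal/mol from the 11.4 kcal/mol at B3LYP-D3(BJ)/def2-TZVP: within that allowance; without the median added the miss is 1.1 kcal/mol; this step is one of the 155 steps counted.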